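A: In `O=[C:7]1[C@H:2]2[CH:9]=[C:6](C(F)(F)F)[C@@H:10]([O:3]1)[C:8](c1cccs1)=[CH:11]2`, C10 carries the ring oxygen O3 and sits between C6, which bears the trifluoromethyl group, and C8, which bears the thiophene ring. The other bridgehead, C2, carries the carbonyl carbon C7, and its neighbours C9 and C11 each have one hydrogen.

B: And the step as drawn?

A: Here it is: `O=[C:7]1[C@H:2]2[CH:9]=[C:6](C(F)(F)F)[C@@H:10]([O:3]1)[C:8](c1cccs1)=[CH:11]2>>O=[C:7]=[O:3].FC(F)(F)[c:6]1[cH:9][cH:2][cH:11][c:8](-c2cccs2)[cH:10]1`.

B: Which bonds go?

A: C2-C7 and C10-O3 break. C7 leaves with both its oxygens as `O=C=O`, and the carbon ring stays behind as `FC(F)(F)c1cccc(-c2cccs2)c1`.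

A: As drawn, from left to right, this step is a retro-Diels-Alder loss of carbon dioxide from the bicyclic adduct of a 2-pyrone and an alkyne.

B: What would one expect from the structures alone?

A: The forecaster reasoned that the new aromatic ring and the two double bonds of carbon dioxide would release a great deal of energy. It expected a strongly exothermic reaction energy.

B: And the climb?

A: The forecaster reasoned that the transition state would already enjoy much of the stabilization of the product. The departing carbon dioxide should also be exceptionally stable. A moderate barrier would be the expectation.

B: So how high is it?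

A: Convention first: unless something else is named, an energy here is an electronic energy at ωB97M-V/def2-TZVP on geometries from B3LYP-D3(BJ)/def2-SVP in the gas phase, and a barrier is counted from the reactant at its lowest located minimum. The calculation gives a 21.0 kcal/mol barrier in electronic energy above the reactant at its lowest located minimum at ωB97M-V/def2-TZVP//B3LYP-D3(BJ)/def2-SVP in the gas phase. On this height, the blind forecast of 26.0 kcal/mol for the barrier in electronic energy above the reactant at its lowest located minimum at ωB97M-V/def2-TZVP//B3LYP-D3(BJ)/def2-SVP in the gas phase was 5.0 kcal/mol too high.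

B: That is the bare electronic energy. What comes with zero-point energy?

A: That kind brings a 19.1 kcal/mol barrier in electronic energy with zero-point energy above the reactant at its lowest located minimum at ωB97M-V/def2-TZVP//B3LYP-D3(BJ)/def2-SVP in the gas phase.

B: Enthalpy?

A: Then comes a 19.3 kcal/mol barrier in enthalpy above the reactant at its lowest located minimum at ωB97M-V/def2-TZVP//B3LYP-D3(BJ)/def2-SVP in the gas phase.

B: And free energy?

A: Next stands a 19.0 kcal/mol barrier in free energy (harmonic, 1 atm) above the reactant at its lowest located minimum at ωB97M-V/def2-TZVP//B3LYP-D3(BJ)/def2-SVP in the gas phase. Going from electronic energy to free energy (harmonic, 1 atm) at B3LYP-D3(BJ)/def2-SVP in the gas phase lowers the barrier, counted from the reactant at its lowest located minimum, by 2.0 kcal/mol.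

B: Can the low modes be treated another way?

A: That route yields a 19.0 kcal/mol barrier in free energy (low modes after Grimme, 1 atm) above the reactant at its lowest located minimum at ωB97M-V/def2-TZVP//B3LYP-D3(BJ)/def2-SVP in the gas phase.

B: What does a standard state mean for a free energy?

A: It is the reference concentration or pressure at which each species is counted.

B: Now the other standard state.

A: The harmonic route yields a 19.0 kcal/mol barrier in free energy (harmonic, 1 M) above the reactant at its lowest located minimum at ωB97M-V/def2-TZVP//B3LYP-D3(BJ)/def2-SVP in the gas phase. The low-mode route yields a 19.0 kcal/mol barrier in free energy (low modes after Grimme, 1 M) above the reactant at its lowest located minimum at ωB97M-V/def2-TZVP//B3LYP-D3(BJ)/def2-SVP in the gas phase.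

B: Where does the step lead?

A: The path ends with a -46.7 kcal/mol reaction energy in electronic energy between the minima at the two ends of the path at ωB97M-V/def2-TZVP//B3LYP-D3(BJ)/def2-SVP in the gas phase. The same path shows a -51.5 kcal/mol reaction energy in electronic energy between the minima at the two ends of the path at B3LYP-D3(BJ)/def2-SVP in the gas phase. The calculation also has a -43.0 kcal/mol reaction energy in electronic energy between the separate, relaxed molecules of the two sides at ωB97M-V/def2-TZVP//B3LYP-D3(BJ)/def2-SVP in the gas phase. The blind forecast of -48.0 kcal/mol for the reaction energy in electronic energy between the separate, relaxed molecules of the two sides at ωB97M-V/def2-TZVP//B3LYP-D3(BJ)/def2-SVP in the gas phase was 5.0 kcal/mol too low.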